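`C[Si](C)(C)C[C:4]1=[C:1](Cl)[C:7](=[O:3])[C:10](=[O:2])[N:5]1C`

What does the group on C4 do to the barrier when these chlorinated five-membered rings lose carbon monoxide?

Let us take it slowly and start with one molecule as drawn, `C[Si](C)(C)C[C:4]1=[C:1](Cl)[C:7](=[O:3])[C:10](=[O:2])[N:5]1C`. Its ring has five members, one nitrogen and four carbons. N5 carries a methyl group and is bonded to C10 and to C4. C10 and C7 are neighbouring carbonyl carbons, with O2 on C10 and O3 on C7. C1 carries the chlorine and is joined to C4 by a double bond. C4 carries the group that varies, and in this molecule that is a (trimethylsilyl)methyl group, attached through its methylene carbon.

The other three members have an aryl ring at that place: `CC(=O)c1ccc([C:4]2=[C:1](Cl)[C:7](=O)[C:10](=[O:2])[N:5]2C)cc1` with the 4-acetylphenyl group, `C[N:5]1[C:10](=[O:2])[C:7](=O)[C:1](Cl)=[C:4]1c1ccc(Br)cc1` with the 4-bromophenyl group and `COC(=O)c1ccc([C:4]2=[C:1](Cl)[C:7](=O)[C:10](=[O:2])[N:5]2C)cc1` with the 4-(methoxycarbonyl)phenyl group. As drawn, this gives two groups of members. In one, a saturated carbon bearing silicon stands on C4. In the other, a ring carbon of an aryl group stands on C4, and the three aryl members differ only in the substituent para to that attachment: an acetyl group, a bromine or an ester group.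

Now the change itself, drawn here for the silicon member: `C[Si](C)(C)C[C:4]1=[C:1](Cl)[C:7](=[O:3])[C:10](=[O:2])[N:5]1C>>C[Si](C)(C)C/[C:4](=[N:5]\C)[C:1](Cl)=[C:7]=[O:3].[C-:10]#[O+:2]`. Two bonds break, N5-C10 and C10-C7. C10 leaves with O2 as carbon monoxide, and C10-O2 rises to a triple bond. What stays behind is an open chain: N5-C4 rises to a double bond, C1-C4 drops to a single bond, and C7-C1 rises to a double bond. The chain carries an imine at C4 and a chlorinated ketene at C1 and C7. The varied group stands on neither of the breaking bonds. It sits on C4, and C4 is a direct neighbour of N5, the atom that loses C10.

What would one expect from these drawings alone? The forecaster reasoned that N5 and C4 would take on partial positive character in the transition state. The forecaster expected that a group donating electron density into C4 would lower the barrier. A group pulling density out of C4 and N5 should raise it. The forecaster judged that the (trimethylsilyl)methyl group would be the best donor of the set. The forecaster argued that its carbon-silicon bond beside C4 would feed the developing positive centre. That member was expected to have the lowest barrier. The three aryl groups should conjugate with C4 both before and after the ring opens, and they should differ mainly through the para substituent. The forecaster thought that bromine would withdraw only mildly, and that the 4-bromophenyl member would come next. The forecaster reasoned that the ester and the acetyl group would drain the ring that would have to support the positive charge. The forecaster judged that the acetyl group would be the slightly stronger acceptor. The 4-(methoxycarbonyl)phenyl member would then come third, and the 4-acetylphenyl member would have the highest barrier of the four.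

Now we can turn to the calculation, and one convention comes in here: what follows is electronic energy at ωB97M-V/def2-TZVP on geometries from B3LYP-D3(BJ)/def2-SVP in the gas phase wherever nothing else is named, with each barrier counted from the reactant at its lowest located minimum.

The blind forecast that the barriers would rise in the order the (trimethylsilyl)methyl member, the 4-bromophenyl member, the 4-(methoxycarbonyl)phenyl member and the 4-acetylphenyl member does not hold: in rising order of the barrier in electronic energy above the reactant at its lowest located minimum at ωB97M-V/def2-TZVP//B3LYP-D3(BJ)/def2-SVP in the gas phase: the 4-acetylphenyl member, 47.3 kcal/mol, and the 4-(methoxycarbonyl)phenyl member, 47.4 kcal/mol, and the 4-bromophenyl member, 47.4 kcal/mol, about the same; the (trimethylsilyl)methyl member, 49.4 kcal/mol.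

All four barriers lie within a range of 2.1 kcal/mol between the lowest and the highest value of the barrier in electronic energy above the reactant at its lowest located minimum at ωB97M-V/def2-TZVP//B3LYP-D3(BJ)/def2-SVP in the gas phase in the series.

Keep the two groups from the drawings in mind as we go on. Which other quantity changes from member to member along with the barrier? Take the energy of the whole reaction, with the open chain and carbon monoxide apart from each other.

In rising order of the reaction energy in electronic energy between the separate, relaxed molecules of the two sides at ωB97M-V/def2-TZVP//B3LYP-D3(BJ)/def2-SVP in the gas phase: the 4-(methoxycarbonyl)phenyl member, 36.0 kcal/mol, and the 4-acetylphenyl member, 36.0 kcal/mol, and the 4-bromophenyl member, 36.0 kcal/mol, about the same; the (trimethylsilyl)methyl member, 38.7 kcal/mol.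

Next, how far have the bonds come at the top of the climb? One more convention is needed for that question: the charges are IAO charges and the bond orders are of Wiberg's kind, in the IAO basis, at B3LYP-D3(BJ)/def2-SVP. The transition state is late in all four members. On average the two breaking bonds stand at 80% of their change in bond order at the transition state of the (trimethylsilyl)methyl member. On average the two breaking bonds stand at 77% of their change in bond order at the transition state of the 4-acetylphenyl member; on average the two breaking bonds stand at 77% of their change in bond order at the transition state of the 4-bromophenyl member; on average the two breaking bonds stand at 77% of their change in bond order at the transition state of the 4-(methoxycarbonyl)phenyl member.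

How evenly do the two breaking bonds change? For the first two members in our drawings, the calculation has a synchronicity of 0.98 at the transition state of the (trimethylsilyl)methyl member and a synchronicity of 0.98 at the transition state of the 4-acetylphenyl member. Beside these stand a synchronicity of 0.99 at the transition state of the 4-bromophenyl member and a synchronicity of 0.99 at the transition state of the 4-(methoxycarbonyl)phenyl member.

Charges are the remaining thing to ask about, and the atom to begin with is the carbon that stays behind as the central carbon of the ketene. C7 carries 0.44 e on C7 at the transition state of the (trimethylsilyl)methyl member. The aryl members have 0.43 e on C7 at the transition state of the 4-acetylphenyl member, 0.43 e on C7 at the transition state of the 4-bromophenyl member and 0.43 e on C7 at the transition state of the 4-(methoxycarbonyl)phenyl member.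

Finally, the departing carbon: in rising order of the charge on C10 at the transition state: the (trimethylsilyl)methyl member, 0.15 e; the 4-(methoxycarbonyl)phenyl member, 0.18 e, and the 4-acetylphenyl member, 0.18 e, and the 4-bromophenyl member, 0.18 e, about the same.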